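Bonds to account for in `CC(=O)O[C:9]1=[CH:5][C:1](=O)[C@H:3]1Cl>>CC(=O)O/[C:9]([CH:5]=[C:1]=O)=[CH:3]/Cl`: C1-C3 is the one that breaks, C1-C5 rises to a double bond, C9-C3 rises to a double bond, and C5-C9 drops to a single bond. The step drawn here, read from left to right, is an electrocyclic ring opening of a cyclobutenone to a vinylketene. The reactant, `CC(=O)O[C:9]1=[CH:5][C:1](=O)[C@H:3]1Cl`, is a four-membered all-carbon ring with a ketone carbonyl, one ring double bond, an acetoxy group and a chlorine. Going round it: C1 is the carbonyl carbon, C5 bears one hydrogen and is double-bonded to C9, C9 bears the acetoxy group through its oxygen, and C3, bonded to both C9 and C1, bears hydrogen and chlorine and is the one stereocentre. The product, `CC(=O)O/[C:9]([CH:5]=[C:1]=O)=[CH:3]/Cl`, has no ring at all: it is an open chain branching at C9. At one end of the chain, C1 bears no hydrogen and has two double bonds, one to its oxygen and one to C5. At the other end, C3 is an alkene carbon with its hydrogen and chlorine, its stereocentre gone. As drawn, the chlorine on C3 stands trans to the acetoxy oxygen on C9 across their double bond. By reaction energy is meant the difference between the reactant and the product, each at its lowest located minimum; the comparison is of electronic energies in the gas phase; one set of geometries, optimised at B3LYP-D3(BJ)/def2-SVP, serves both levels. This step's reaction energy reads -1.9 kcal/mol at B3LYP-D3(BJ)/def2-SVP and 2.2 kcal/mol at ωB97M-V/def2-TZVP: the reaction energy shifts by +4.1 kcal/mol; the two levels give the reaction energy opposite signs. For this class (919 counted steps), the shift has a median of +2.6 kcal/mol, eight of ten from +1.2 kcal/mol to +4.1 kcal/mol; among those counted, this step lies at the upper end of that span. With a further step of this class in hand, add 2.6 kcal/mol to its reaction energy at B3LYP-D3(BJ)/def2-SVP to estimate the one at ωB97M-V/def2-TZVP; 1.5 kcal/mol is the margin (how far that span reaches from its median); the margin is on the shift between the two levels alone, not on how accurate either level is. Worked on this step, -1.9 kcal/mol plus 2.6 kcal/mol makes 0.7 kcal/mol, against 2.2 kcal/mol at ωB97M-V/def2-TZVP, a gap of 1.5 kcal/mol, inside the margin.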